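`COC(=O)C[C:2]#[N+:9][S-:4].c1cc([C:1]#[CH:6])ccn1>>COC(=O)C[c:2]1[n:9][s:4][cH:6][c:1]1-c1ccncc1`

`COC(=O)C[C:2]#[N+:9][S-:4].FC(F)(F)[C:1]#[CH:6]>>COC(=O)C[c:2]1[n:9][s:4][cH:6][c:1]1C(F)(F)F`

The pair shown is made of two reactions of a single class: from left to right as drawn, a 1,3-dipolar cycloaddition of a nitrile sulfide to an alkyne each time.

The single change between the two structures is the group on C1: a 4-pyridyl group in the 4-pyridyl member, a trifluoromethyl group in the trifluoromethyl member. On the left-hand side of each reaction stand two molecules. One is the nitrile sulfide, a chain of C2, N9 and S4 in which C2 is triple-bonded to N9, N9 carries a formal positive charge and S4 a formal negative charge, and C2 bears a methylene group attached to a methyl ester. The other is a terminal alkyne: C1 is triple-bonded to C6, and C6 carries a hydrogen. On the right-hand side of each reaction stands one molecule, with a five-membered ring made of C2, N9, S4, C6 and C1 and no formal charges. Two bonds are present there that the left-hand side lacks: C2-C1 and S4-C6 form, and these close the ring. No pair of labelled atoms bonded on the left-hand side is separated on the right-hand side. C2-N9 and C1-C6 are triple bonds on the left-hand side; on the right-hand side neither is triple, and both belong to the ring. The changed group sits directly on C1, an atom whose bonds change, on both sides of each reaction. On the left-hand side it is attached to an alkyne carbon; on the right-hand side it is attached to a ring carbon bonded to C2 and C6. In the 4-pyridyl member C1 is bonded to a pyridine carbon, and the pyridine nitrogen stands four bonds from C1; in the trifluoromethyl member C1 is bonded to the carbon that bears the three fluorine atoms.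

Right-hand side less left-hand side, taken between the separate, relaxed molecules of the two sides: that is either member's reaction energy; only the kind of energy changes; level and medium stay B3LYP-D3(BJ)/def2-SVP and the gas phase; structures are not part of the comparison: reactants and products are those of B3LYP-D3(BJ)/def2-SVP, and so are the harmonic frequencies; which member has the lower, that is the more negative, reaction energy is said only for differences above 1.0 kcal/mol; the zero-point-corrected energy of a molecule is its electronic energy together with what its harmonic vibrations hold at absolute zero.

In electronic energy, -84.0 kcal/mol is computed as the reaction energy of the 4-pyridyl member, -90.5 kcal/mol as that of the trifluoromethyl member, so that the trifluoromethyl member lies 6.5 kcal/mol lower.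

In the zero-point-corrected energy the reaction energy of the 4-pyridyl member is -79.5 kcal/mol and that of the trifluoromethyl member -86.2 kcal/mol; the two differ by 6.7 kcal/mol, with the trifluoromethyl member the lower.

On paper, the trifluoromethyl member's reaction forwards and the 4-pyridyl member's backwards add up to an exchange, whose energy is the trifluoromethyl member's reaction energy less the 4-pyridyl member's.

The step from electronic energy to the zero-point-corrected energy changes the reaction energy of the 4-pyridyl member by +4.5 kcal/mol and that of the trifluoromethyl member by +4.3 kcal/mol; the difference reads -6.5 kcal/mol in electronic energy and -6.7 kcal/mol in the zero-point-corrected energy and so changes by 0.2 kcal/mol.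

For this class the count runs over 363 pairs, which draw on 281 reactions: signs aside, the median is 4.0 kcal/mol for a reaction energy's shift and 0.1 kcal/mol for a difference's change, and 0.3 kcal/mol bounds the change in eight pairs out of ten; 186 pairs can be ranked in electronic energy, and in the zero-point-corrected energy the ranking is unchanged in 178, reversed in none and lost, as too close, in 8; this pair was itself counted.

Given a further pair from this class, take the difference as it stands in electronic energy and use that value in the zero-point-corrected energy: eight pairs out of ten stay within 0.3 kcal/mol; of the 186 ranked pairs the ranking survives in 178; one reaction energy alone shifts by 4.0 kcal/mol in the median, at least double the 0.1 kcal/mol of a difference; agreement between the two settings is counted; the accuracy of the harmonic treatment is a separate matter.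

Carried over unchanged, this pair's difference would be off by 0.2 kcal/mol, within the 0.3 kcal/mol allowed; in electronic energy as in the zero-point-corrected energy, the lower reaction energy belongs to the trifluoromethyl member.

How often such an estimate holds was counted on some computed cases of the class; for further cases it may hold less often.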